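On seeing `C[C:8](C)(/[CH:9]=[CH:5]/C=O)[S:2][C:1]#[N:3]>>C[C:8](C)=[CH:9][C@@H:5](C=O)[N:3]=[C:1]=[S:2]`, the forecaster thought first of the two methyl groups on C8. As drawn, from left to right, this step is a [3,3]-sigmatropic rearrangement of an allylic cyanate or thiocyanate to an isocyanate or isothiocyanate. As drawn, the reactant has S2 bonded to C8 and to C1, and C1 is joined to N3 by a triple bond. C8 also carries C9, C9 is double-bonded to C5, and C5 bears the aldehyde group. In the product N3 is bonded to C5, C1 stands between N3 and S2, and C8 and C9 share the double bond. The two methyl groups stay on C8 and the aldehyde group stays on C5, which is now a stereocentre. S2-C8 breaks and N3-C5 forms. C9-C5 drops to a single bond and C8-C9 rises to a double bond. C1-S2 rises to a double bond, and N3-C1 drops from a triple to a double bond. The reacting atoms S2, C1, N3, C5, C9 and C8 form a ring of six atoms at the transition state. That transition state is s-cis: the carbonyl group on C5 has its oxygen on the same side of its bond to C5 as the double bond C9-C5.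

The forecaster reasoned that the methyl groups would make S2-C8 a tertiary bond, weak and easily stretched. It reasoned that this would push the transition state toward the dissociative side, with the breaking bond long and the forming bond still fairly long. The aldehyde group was thought to withdraw electron density from C5. The forecaster argued that the incoming nitrogen would then be less eager to bond at C5. That effect was expected to counteract somewhat the help from the methyl groups. The forecaster judged the height of the barrier from the balance of these two influences. S2-C8 was expected to stretch well beyond its normal length. The forecaster pictured N3-C5 as long but well on its way to a bond. The forecaster concluded that the transition state would be central rather than clearly early or clearly late.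

The calculation now takes these questions one at a time. Here the level is ωB97X-D/def2-TZVP//B3LYP-D3(BJ)/def2-SVP in the gas phase, energies are told in electronic energy and a barrier is measured from the reactant at its lowest located minimum, save where something else is named. The two ends of the path come first, and the calculation assigns the step a reaction energy of -3.8 kcal/mol between the reactant and the product, each at its lowest located minimum, in electronic energy at ωB97X-D/def2-TZVP//B3LYP-D3(BJ)/def2-SVP in the gas phase. For the climb between those ends, on the geometries optimised at B3LYP-D3(BJ)/def2-SVP, the saddle point's and those of the minima on both sides, the barrier in electronic energy above the reactant at its lowest located minimum in the gas phase comes to 15.8 kcal/mol at B3LYP-D3(BJ)/def2-SVP, 15.3 kcal/mol at B3LYP-D3(BJ)/6-31G(d), 19.4 kcal/mol at PBE0-D3(BJ)/def2-SVP, 21.5 kcal/mol at PBE0-D3(BJ)/def2-TZVP and 25.5 kcal/mol at ωB97X-D/def2-TZVP. The blind forecast of 25.0 kcal/mol for the barrier in electronic energy above the reactant at its lowest located minimum at ωB97X-D/def2-TZVP//B3LYP-D3(BJ)/def2-SVP in the gas phase proved 0.5 kcal/mol too low, which counts as a hit.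

The geometry of the saddle point speaks to the two drawn bonds. On the side of the nitrogen, the path ends with an N3-C5 distance of 1.44 Å at the product end of the path, and the optimised structure has an N3-C5 distance of 2.18 Å at the transition state. The forecast of 2.20 Å for N3-C5 proved 0.02 Å too long, which counts as a hit. On the side of the sulfur, the path opens with an S2-C8 distance of 1.91 Å at the reactant end of the path, and the optimised structure shows an S2-C8 distance of 2.85 Å at the transition state. The forecast of 2.55 Å for S2-C8 proved 0.30 Å too short.

The next question is how far each bond has come. For that question, the bond orders are of Wiberg's kind, in the IAO basis and the charges are IAO charges, at B3LYP-D3(BJ)/def2-SVP. The saddle point carries N3-C5 with a bond order of 0.26 at the transition state and S2-C8 with a bond order of 0.19. Along the carbon chain stand C8-C9 with a bond order of 1.49 and C9-C5 with a bond order of 1.40. Along the chain of sulfur, carbon and nitrogen stand C1-S2 with a bond order of 1.56 and N3-C1 with a bond order of 2.36. Charges on the two ends of that chain complete the account. The reactant has S2 with a charge of 0.21 e at the reactant end of the path and N3 with a charge of -0.23 e. The saddle point has S2 with a charge of -0.04 e at the transition state and N3 with a charge of -0.32 e. In terms of progress, N3-C5 has covered 27% of the way to its product bond order, and S2-C8 has covered 79% of the way to its product bond order. Along the path S2-C8 changes before N3-C5, and the path has a single stage. On average the two forming and breaking bonds stand at 53% of their change in bond order at the transition state, with a synchronicity of 0.51 at the transition state. The blind forecast that the transition state would be central holds: the saddle point is central.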